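Put yourself in the forecaster's seat, with nothing but the two drawings `C[O:4][c:8]1[cH:1]nc[nH:2]1` and `C[O:4][C@H:1]1[C-:8]=[NH+:2]C=N1` in front of you. The forecaster thought at once of a bridge. It pictured O4 held partly by both ring carbons while the methoxy group moves from one to its neighbour. The forecaster reasoned that oxygen would bridge poorly, since it should have to serve both carbons while still carrying its methyl group.

What can you read off the drawings yourself? The methoxy group starts on C8, next to the ring nitrogen N2 that bears a hydrogen. O4-C8 breaks and O4-C1 forms. In the product C1 carries the methoxy group and a hydrogen, C8 is drawn with a negative formal charge, and N2 is drawn with a positive one. The reacting atoms O4, C8 and C1 make a ring of three atoms at the transition state.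

How did the forecaster get from there to its guesses? The forecaster judged that the ring would give up its stabilization on the way to the product. It thought that C8 would be left with only N2 to support it. The forecaster concluded that the product should lie high above the reactant, and that the barrier would have to exceed that gap. The forecaster inferred that the transition state should look like the product. It expected the forming bond to be the shorter of the two at the saddle point, and it expected both to have the lengths of a bridging oxygen.

Now to the calculation, geometry to begin with. At the start it gives O4-C8 measuring 1.34 Å at the reactant end of the path, and at the far side O4-C1 measuring 1.39 Å at the product end of the path. Where does the oxygen stand in between? The saddle point shows 1.73 Å for O4-C1 and 1.67 Å for O4-C8 at the transition state. So the guess that the forming bond would be the shorter of the two does not hold. For the course of the path, the path runs in one stage.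

How far have the bonds changed at that point? A word on the measure: the bond orders are of Wiberg's kind, in the IAO basis and the charges are IAO charges, at B3LYP-D3(BJ)/def2-SVP. By that measure, the two forming and breaking bonds have made 46% of their change in bond order on average at the transition state.

How high is the climb? You need the convention for the energies: what follows is electronic energy at ωB97M-V/def2-TZVP on geometries from B3LYP-D3(BJ)/def2-SVP in the gas phase wherever nothing else is named, with each barrier counted from the minimum at the reactant end of the path. The calculation gives an 82.0 kcal/mol barrier in electronic energy above the minimum at the reactant end of the path at ωB97M-V/def2-TZVP//B3LYP-D3(BJ)/def2-SVP in the gas phase. For the step as a whole it gives a reaction energy of 53.5 kcal/mol in electronic energy between the minima at the two ends of the path at ωB97M-V/def2-TZVP//B3LYP-D3(BJ)/def2-SVP in the gas phase.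

Now you can go through the guesses one at a time. On the new bond, the blind forecast of 1.85 Å for O4-C1 at the transition state came out 0.12 Å too long, which counts as a hit. On the old bond, the forecast of 1.95 Å for O4-C8 came out 0.28 Å too long. On the place of the saddle point along the path, the blind forecast that the transition state would be late does not hold: the saddle point is central. On the height, the blind forecast of 68.0 kcal/mol for the barrier in electronic energy above the minimum at the reactant end of the path at ωB97M-V/def2-TZVP//B3LYP-D3(BJ)/def2-SVP in the gas phase came out 14.0 kcal/mol too low.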